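`CC(C)C[N:1]1[C:8](=O)[CH2:9][C:2]1(C)C`

How does the barrier to opening this ring change when the group on N1 goes from isobutyl to 4-cyanophenyl, and where does the transition state show it?

Good question; let us begin with the drawings. The isobutyl member is `CC(C)CN1C(=O)CC1(C)C`, a four-membered ring, and the 4-cyanophenyl member is `CC1(C)CC(=O)N1c1ccc(C#N)cc1`, the same ring with another group on nitrogen. With labels on the reacting atoms, the isobutyl reaction is `CC(C)C[N:1]1[C:8](=O)[CH2:9][C:2]1(C)C>>CC(C)C[N:1]=[C:8]=O.C[C:2](C)=[CH2:9]`. Two ring bonds break, C9-C8 and C2-N1, and two molecules leave. N1-C8 rises to a double bond, and C9-C2 rises to a double bond as well. The change sits directly on a reacting atom: the group is bonded to N1, and N1 loses its bond to C2.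

That leaves three things open. Does the group on N1 alter the barrier? Does it alter C2-N1, the bond at its own atom? And what about C9-C8, across the ring?

Energies are given in electronic energy at ωB97M-V/def2-TZVP//B3LYP-D3(BJ)/def2-SVP in the gas phase and a barrier is counted from the reactant at its lowest located minimum, unless something else is named. In the calculation, going from the 4-cyanophenyl member to the isobutyl member raises the barrier in electronic energy above the reactant at its lowest located minimum at ωB97M-V/def2-TZVP//B3LYP-D3(BJ)/def2-SVP in the gas phase by 3.7 kcal/mol, from 49.7 kcal/mol to 53.4 kcal/mol.

Now look at each transition state, one bond at a time. Bond orders are Wiberg bond orders in the IAO basis, at B3LYP-D3(BJ)/def2-SVP. Start with the bond on the changed atom, C2-N1. Set side by side, C2-N1 at the transition state of the 4-cyanophenyl member, 2.45 Å, is longer than that bond at the transition state of the isobutyl member, 2.36 Å. Next comes the bond across the ring, and with it the progress of both bonds. The two members are about the same in the C9-C8 distance, the share of its change in bond order that C9-C8 has made and the share of its change in bond order that C2-N1 has made, all at the transition state.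

Within each member, which of the two bonds has come further? At the transition state of the 4-cyanophenyl member, C9-C8 is less advanced than C2-N1, and C2-N1 is further along than C9-C8 at the transition state of the isobutyl member. How far along the path do the two saddle points sit? The transition state is late in both members. And where does each step end? The reaction energy in electronic energy between the separate, relaxed molecules of the two sides at ωB97M-V/def2-TZVP//B3LYP-D3(BJ)/def2-SVP in the gas phase for the isobutyl member, 19.9 kcal/mol, is lower than that for the 4-cyanophenyl member, 21.8 kcal/mol.

And the C2-N1 distance at the transition state, how does it go with the barrier in this pair?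

In this pair the lower barrier in electronic energy above the reactant at its lowest located minimum at ωB97M-V/def2-TZVP//B3LYP-D3(BJ)/def2-SVP in the gas phase goes with the longer C2-N1 distance at the transition state.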